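`[CH2:1]=[NH+:7][CH2-:9].C[C:4]#[C:2]c1ccc(Br)cc1`

C1-C4 and C9-C2 are the two bonds that have to be made in `[CH2:1]=[NH+:7][CH2-:9].C[C:4]#[C:2]c1ccc(Br)cc1>>C[C:4]1=[C:2](c2ccc(Br)cc2)[CH2:9][NH:7][CH2:1]1`. In the drawing, C1-N7 drops to a single bond and C4-C2 goes from a triple bond to a double bond.

The step drawn here, read from left to right, is a 1,3-dipolar cycloaddition of an azomethine ylide to an alkyne.

What does each partner bring? On one side stands `[CH2:1]=[NH+:7][CH2-:9]`, a chain of three atoms, C1, N7 and C9, with a formal plus charge on N7 and a formal minus charge on C9. On the other stands `C[C:4]#[C:2]c1ccc(Br)cc1`, in which C4 carries a methyl group and C2 carries the bromophenyl ring.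

Which atom meets which? C1 joins C4 and C9 joins C2, and the product `C[C:4]1=[C:2](c2ccc(Br)cc2)[CH2:9][NH:7][CH2:1]1` holds a ring of five atoms: C1, C4, C2, C9 and N7.

Where do the structures come from? The saddle point and the minima on both sides were optimised at B3LYP-D3(BJ)/def2-SVP, and at the saddle point the reacting atoms form a ring of five atoms. The levels M06-2X/def2-TZVP and ωB97M-V/def2-TZVP are single points on those structures.

How high is the barrier at each of the three levels?

Unless the sentence names something else, read every energy as electronic energy at B3LYP-D3(BJ)/def2-SVP in the gas phase and every barrier as measured from the complex of the two partners. The calculation gives a 4.3 kcal/mol barrier at B3LYP-D3(BJ)/def2-SVP in the gas phase, in electronic energy, above the complex of the two partners. The first single point yields a 5.8 kcal/mol barrier at M06-2X/def2-TZVP//B3LYP-D3(BJ)/def2-SVP in the gas phase, in electronic energy, above the complex of the two partners. Next comes a 5.6 kcal/mol barrier at ωB97M-V/def2-TZVP//B3LYP-D3(BJ)/def2-SVP in the gas phase, in electronic energy, above the complex of the two partners.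

What energy does the whole step release at each level? The optimisation level puts it at a -75.7 kcal/mol reaction energy at B3LYP-D3(BJ)/def2-SVP in the gas phase, in electronic energy, between the minima at the two ends of the path. The first single point yields a -77.4 kcal/mol reaction energy at M06-2X/def2-TZVP//B3LYP-D3(BJ)/def2-SVP in the gas phase, in electronic energy, between the minima at the two ends of the path. Next comes a -82.2 kcal/mol reaction energy at ωB97M-V/def2-TZVP//B3LYP-D3(BJ)/def2-SVP in the gas phase, in electronic energy, between the minima at the two ends of the path.

How far does each single-point barrier stand from the barrier at the optimisation level?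

Going from B3LYP-D3(BJ)/def2-SVP to M06-2X/def2-TZVP//B3LYP-D3(BJ)/def2-SVP, in electronic energy in the gas phase, raises the barrier, counted from the complex of the two partners, by 1.5 kcal/mol. For the remaining level, going from B3LYP-D3(BJ)/def2-SVP to ωB97M-V/def2-TZVP//B3LYP-D3(BJ)/def2-SVP, in electronic energy in the gas phase, raises the barrier, counted from the complex of the two partners, by 1.3 kcal/mol.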